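`CS/[CH:4]=[CH:9]/[CH:3]=[CH2:2].c1cc(C[CH:6]=[O:1])ccn1`

Six atoms, C2, C3, C9, C4, O1 and C6, make up the ring of reacting atoms at the saddle point of `CS/[CH:4]=[CH:9]/[CH:3]=[CH2:2].c1cc(C[CH:6]=[O:1])ccn1>>CS[C@H:4]1[CH:9]=[CH:3][CH2:2][C@H:6](Cc2ccncc2)[O:1]1`. As drawn, from left to right, this step is a hetero-Diels-Alder reaction of a diene with a heterodienophile.

Read the partners from the drawing. The diene `[CH2:2]=[CH:3]/[CH:9]=[CH:4]/SC` carries its methylthio group on C4, and C2 is its methylene end. The aldehyde `[O:1]=[CH:6]Cc1ccncc1` offers the carbon C6 and the oxygen O1, and a methylene links C6 to a pyridine ring. Two new bonds form, C2-C6 and C4-O1. C3-C9 rises to a double bond, while C2-C3, C9-C4 and C6-O1 each drop to a single bond. That leaves `CS[C@H]1C=CC[C@H](Cc2ccncc2)O1`, with the methylthio group and the pyridine-bearing arm both on the new ring. The calculation describes this saddle point as exo.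

The saddle point and the minima on both sides were optimised at B3LYP-D3(BJ)/def2-SVP in gas phase, and every other level here is a single point on those structures. When I read a computed barrier, I ask which level it belongs to. How high is the barrier at the level of the geometry? What do the other levels give on those structures? And how far apart are their numbers?

Unless something else is named, an energy here is an electronic energy at B3LYP-D3(BJ)/def2-SVP in the gas phase and a barrier is counted from the separated molecules. The level of the geometry gives a 12.2 kcal/mol barrier in electronic energy above the separated molecules at B3LYP-D3(BJ)/def2-SVP in the gas phase. Keeping that functional and taking another basis set brings a 15.8 kcal/mol barrier in electronic energy above the separated molecules at B3LYP-D3(BJ)/def2-TZVP//B3LYP-D3(BJ)/def2-SVP in the gas phase. A second functional on the original basis set brings a 15.5 kcal/mol barrier in electronic energy above the separated molecules at ωB97X-D/def2-SVP//B3LYP-D3(BJ)/def2-SVP in the gas phase. That second functional with the other basis set gives an 18.4 kcal/mol barrier in electronic energy above the separated molecules at ωB97X-D/def2-TZVP//B3LYP-D3(BJ)/def2-SVP in the gas phase. A third basis set under it gives a 16.4 kcal/mol barrier in electronic energy above the separated molecules at ωB97X-D/6-311+G(d,p)//B3LYP-D3(BJ)/def2-SVP in the gas phase.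

Now the whole step, from the two starting molecules to the ring product. The geometry's own level gives a -32.1 kcal/mol reaction energy in electronic energy between the separate, relaxed molecules of the two sides at B3LYP-D3(BJ)/def2-SVP in the gas phase. The next single point brings a -24.5 kcal/mol reaction energy in electronic energy between the separate, relaxed molecules of the two sides at B3LYP-D3(BJ)/def2-TZVP//B3LYP-D3(BJ)/def2-SVP in the gas phase. The second functional then gives a -37.7 kcal/mol reaction energy in electronic energy between the separate, relaxed molecules of the two sides at ωB97X-D/def2-SVP//B3LYP-D3(BJ)/def2-SVP in the gas phase on the original basis set. With the other basis set it gives a -30.8 kcal/mol reaction energy in electronic energy between the separate, relaxed molecules of the two sides at ωB97X-D/def2-TZVP//B3LYP-D3(BJ)/def2-SVP in the gas phase. Its third basis set brings a -33.1 kcal/mol reaction energy in electronic energy between the separate, relaxed molecules of the two sides at ωB97X-D/6-311+G(d,p)//B3LYP-D3(BJ)/def2-SVP in the gas phase.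

Back to the barrier, with each single point set against the level of the geometry. For the basis set change alone, in electronic energy in the gas phase, the change from B3LYP-D3(BJ)/def2-SVP to B3LYP-D3(BJ)/def2-TZVP//B3LYP-D3(BJ)/def2-SVP raises the barrier, counted from the separated molecules, by 3.6 kcal/mol. For the functional change alone, in electronic energy in the gas phase, the change from B3LYP-D3(BJ)/def2-SVP to ωB97X-D/def2-SVP//B3LYP-D3(BJ)/def2-SVP raises the barrier, counted from the separated molecules, by 3.3 kcal/mol. With both changed, in electronic energy in the gas phase, the change from B3LYP-D3(BJ)/def2-SVP to ωB97X-D/def2-TZVP//B3LYP-D3(BJ)/def2-SVP raises the barrier, counted from the separated molecules, by 6.2 kcal/mol. The last pair to set side by side brings in the third basis set: in electronic energy in the gas phase, the change from B3LYP-D3(BJ)/def2-SVP to ωB97X-D/6-311+G(d,p)//B3LYP-D3(BJ)/def2-SVP raises the barrier, counted from the separated molecules, by 4.2 kcal/mol.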